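`FC(F)(F)[C:1]#[N+:7][S-:5].C[C:2](c1cccnc1)=[CH2:4]>>C[C@@:2]1(c2cccnc2)[S:5][N:7]=[C:1](C(F)(F)F)[CH2:4]1`

`C[C:1]#[N+:7][S-:5].C[C:2](c1cccnc1)=[CH2:4]>>C[C:1]1=[N:7][S:5][C@:2](C)(c2cccnc2)[CH2:4]1`

Each of the two reactions drawn here, read from left to right, is a 1,3-dipolar cycloaddition of a nitrile sulfide to an alkene.

One change between the two structures: the group on C1 is a trifluoromethyl group in the trifluoromethyl member and a methyl group in the methyl member. C1 is the nitrile carbon of the dipole and carries that group directly, so the change sits on an atom that gains a bond. The rest of the dipole is the same in both: C1 is triple-bonded to N7, which carries the positive formal charge, and N7 is joined to S5, which carries the negative one.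

The alkene partner is the same molecule in both members. C4 is its terminal methylene end, double-bonded to C2. C2 bears a methyl group of its own and a pyridine ring, attached at a ring carbon meta to the ring nitrogen.

For both reactions, C1-C4 forms and S5-C2 forms. As drawn, no bond breaks. C4-C2 drops to a single bond, and C1-N7 drops from a triple to a double bond.

Each product is a five-membered ring of one sulfur, one nitrogen and three carbons. Going round it, the atoms run C2, S5, N7, C1, C4. The formal charges are gone. C1 keeps the varied group, and C2 now carries four different substituents: its methyl group, the pyridine ring, S5 and C4.

The two barriers have the same kind of zero: the separated molecules; electronic energy and the gas phase apply to every barrier here; one set of geometries, from B3LYP-D3(BJ)/def2-SVP, serves both levels; no lower barrier is named where the two lie within 1.0 kcal/mol.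

The trifluoromethyl member's barrier stands at 4.7 kcal/mol and the methyl member's at 11.0 kcal/mol at M06-2X/def2-TZVP, a gap of 6.3 kcal/mol with the trifluoromethyl member as the lower.

At ωB97M-V/def2-TZVP one finds a barrier of 4.4 kcal/mol for the trifluoromethyl member and of 9.9 kcal/mol for the methyl member, a gap of 5.5 kcal/mol with the trifluoromethyl member as the lower.

Set against M06-2X/def2-TZVP, ωB97M-V/def2-TZVP moves the trifluoromethyl member's barrier by -0.3 kcal/mol and the methyl member's by -1.1 kcal/mol; taken as the methyl member's barrier less the trifluoromethyl member's, the gap is +6.3 kcal/mol at M06-2X/def2-TZVP and +5.5 kcal/mol at ωB97M-V/def2-TZVP, a move of 0.8 kcal/mol.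

With 1,039 pairs of 586 reactions of this class counted, a barrier's move has a median size of 1.3 kcal/mol, a gap's move one of 0.3 kcal/mol, and eight of ten gaps move by no more than 0.5 kcal/mol; the order that is called at M06-2X/def2-TZVP, in 696 pairs, stands at ωB97M-V/def2-TZVP in 641, is turned round in none and is too close to call in 55; this pair is one of those counted.

Turning to a further pair of the class, carry the gap over from M06-2X/def2-TZVP to ωB97M-V/def2-TZVP unchanged and allow 0.5 kcal/mol, which covers eight cases of ten; a barrier by itself moves by 1.3 kcal/mol in the median, at least twice as far as a gap (0.3 kcal/mol); the 0.5 kcal/mol comes from the spread of the gaps' moves and says nothing of the error of either level.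

With 0.8 kcal/mol, the move of this pair's gap lies beyond the allowance of 0.5 kcal/mol; the trifluoromethyl member has the lower barrier at M06-2X/def2-TZVP and at ωB97M-V/def2-TZVP alike: the order holds.

How often such an estimate holds was counted on some computed cases of the class; for further cases it may hold less often.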